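Across `CC(=O)OC[C:4](=[C:3]=[O:7])[C:1](C)=[O:2].[CH2:6]=[O:10]>>CC(=O)OC[C:4]1=[C:1](C)[O:2][CH2:6][O:10][C:3]1=[O:7]`, the bonds to be made are O2-C6 and C3-O10, and no bond is broken outright: the other changes are changes of bond order. As drawn, from left to right, this step is a [4+2] cycloaddition of an alpha-oxoketene with a carbonyl compound to a 1,3-dioxin-4-one. The ketene `CC(=O)OC[C:4](=[C:3]=[O:7])[C:1](C)=[O:2]` holds a cumulated unit: C4 is double-bonded to C3, and C3 is double-bonded to O7. C4 bears two substituents. One is an acetyl group, whose carbonyl carbon C1 carries a methyl group and a double bond to O2. The other is an acetoxymethyl group, a methylene carbon that joins C4 to the oxygen of an acetate ester; this ester takes no part in the bond changes as drawn. C3 carries nothing beyond C4 and O7. The four atoms O2, C1, C4 and C3 form the chain that takes up the second molecule, with O2 at one end and C3 at the other. That molecule, `[CH2:6]=[O:10]`, is formaldehyde: C6 bears two hydrogens and a double bond to O10, and no substituent sits at either reacting atom. O2 bonds to C6 at one end of the chain, and O10 bonds to C3 at the other. C6-O10 drops to a single bond, as do O2-C1 and C4-C3, while C1-C4 rises to a double bond. The product `CC(=O)OC[C:4]1=[C:1](C)[O:2][CH2:6][O:10][C:3]1=[O:7]` has a new six-membered ring of C4, C1, O2, C6, O10 and C3, in which C6 is a methylene carbon between two oxygens. The geometries come from B3LYP-D3(BJ)/def2-SVP; the barriers, electronic energies in the gas phase, count from the separated molecules. 7.2 kcal/mol at B3LYP/def2-SVP, 2.7 kcal/mol at B3LYP-D3(BJ)/def2-SVP: this step's barrier moves by -4.5 kcal/mol between the two. The 70 steps of its class computed alike show -5.9 kcal/mol in the median for that change, eight of ten between -7.6 kcal/mol and -4.7 kcal/mol: this step lies over the upper end of that span. The barrier at B3LYP/def2-SVP with the class's median added came within 1.7 kcal/mol of the barrier at B3LYP-D3(BJ)/def2-SVP in eight of ten or more of these steps: allow for as much on a next step of the class. For this step too the sum came within the allowance: 1.3 kcal/mol, 1.4 kcal/mol from its barrier at B3LYP-D3(BJ)/def2-SVP; that allowance is the span's longer side: a step can lie beyond the nearer end of the span and within the allowance; with nothing added the two barriers lie 4.5 kcal/mol apart; this step is itself among the 70 steps counted.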